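`CO[C:9](=[O:5])[CH-:8][N+:4]#[C:3]CC(C)C`

What happens to the atoms when this ylide closes, and how far can its numbers guide me on a further step of the same class?

Start with what the reacting atoms carry: C3 bears an isobutyl chain through its methylene end, and C9 is the carbonyl carbon of a methyl ester, with O5 as its carbonyl oxygen, as the drawing shows: `CO[C:9](=[O:5])[CH-:8][N+:4]#[C:3]CC(C)C>>CO[c:9]1[o:5][c:3](CC(C)C)[n:4][cH:8]1`. As drawn, from left to right, this step is a ring closure of a C-acyl nitrile ylide to an oxazole.

On the left stands an open chain, the ylide. C8 carries one hydrogen and the formal negative charge, and it links the ester carbon C9 to N4. N4 carries the formal positive charge and is triple-bonded to C3. On the right stands the oxazole, a neutral ring of five atoms with one oxygen and one nitrogen in it. Its ring runs from O5 to C3, on to N4 and C8, then to C9 and back to O5. The one new bond is C3-O5, and it closes the ring. No bond breaks as drawn. O5 is bonded to C9 alone in the ylide and bridges C9 and C3 in the oxazole. Place the ring's double bonds on C3-N4 and C8-C9: then C8-C9 rises to a double bond, C9-O5 drops to a single bond, and C3-N4, triple in the ylide, is double. Both formal charges are gone on the product side.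

By reaction energy is meant the difference between the reactant and the product, each at its lowest located minimum; the two levels differ in how the energy is computed, not in the structures: the geometries are those of B3LYP-D3(BJ)/def2-SVP; electronic energies in the gas phase are used throughout. The reaction energy of this step is -19.2 kcal/mol at B3LYP-D3(BJ)/def2-SVP, -27.3 kcal/mol at ωB97M-V/def2-TZVP: a shift of -8.1 kcal/mol. Within the class, over 54 counted steps, the median shift is -7.9 kcal/mol, with eight of ten between -8.7 kcal/mol and -6.6 kcal/mol; this step, one of those counted, lies inside that span. Given a further step of the class, the estimate of the reaction energy at ωB97M-V/def2-TZVP is the value at B3LYP-D3(BJ)/def2-SVP less 7.9 kcal/mol, allowing 1.3 kcal/mol, as far as that span reaches from the median; that margin is on the change of level alone. Applied to this step, the rule turns -19.2 kcal/mol into -27.1 kcal/mol (less 7.9 kcal/mol); the calculation at ωB97M-V/def2-TZVP has -27.3 kcal/mol; the two values lie 0.2 kcal/mol apart, inside the margin; without the median shift the two values lie 8.1 kcal/mol apart.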